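At the reactant end of the path, before any bond has started to change, the molecule is `CCC[C:1]1=[CH:3][CH2:4][S:2](=O)(=O)[CH2:10][CH:6]=[C:7]1C`. Its ring holds seven atoms: six carbon atoms and one sulfur atom. S2 carries two oxygen atoms and is bonded to two ring carbons, C4 and C10, each of them a methylene group. Next to these stand C3 and C6, each with one hydrogen atom. C3 is double-bonded to C1, and C6 is double-bonded to C7. A single bond, C1-C7, links those two double bonds and completes the ring. C1 bears a propyl group and C7 bears a methyl group. The reaction as drawn, with the same labels, is `CCC[C:1]1=[CH:3][CH2:4][S:2](=O)(=O)[CH2:10][CH:6]=[C:7]1C>>CCC/[C:1]([CH:3]=[CH2:4])=[C:7](\C)[CH:6]=[CH2:10].O=[S:2]=O`.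

The step drawn here, read from left to right, is a cheletropic loss of sulfur dioxide from a 2,7-dihydrothiepine 1,1-dioxide to a hexa-1,3,5-triene whose middle double bond is cis along the chain. In the triene that forms, the chain runs cis through the middle double bond, so the two other groups on that bond, one of them a methyl group, stand cis to each other; whether the bond is labelled E or Z depends only on the priority ranks of its groups.

Take the drawn change atom by atom. C4-S2 breaks and C10-S2 breaks in the same step, and S2 departs with both of its oxygen atoms as sulfur dioxide, `O=S=O`. The seven-membered ring is gone. What remains of it is an open chain of six carbon atoms, the triene `[CH2:10]=[CH:6]/[C:7](C)=[C:1](\[CH:3]=[CH2:4])CCC`, which runs through C4, C3, C1, C7, C6 and C10 in that order. Along this chain the drawing changes bond by bond: C4-C3 rises to a double bond, C1-C7 rises to a double bond and C6-C10 rises to a double bond, while C3-C1 drops to a single bond and C7-C6 drops to a single bond. No hydrogen atom changes its carbon. C3 and C6 keep one each, and C4 and C10 keep two each and become the methylene ends of the triene. The propyl group stays on C1 and the methyl group stays on C7, and these two carbons now form the middle double bond.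

Seen from S2, the ring has two arms that match atom for atom as far as C1 and C7. The arm through C4 and C3 ends at the carbon with the propyl group, and the arm through C10 and C6 ends at the carbon with the methyl group. The carbons that part from sulfur, C4 and C10, bear hydrogen atoms alone beside their ring neighbours.

How far a bond has come means the share that it has made of its change in Wiberg bond order between the path's two ends; energies are electronic, at B3LYP-D3(BJ)/def2-SVP, in the gas phase, counted from the minimum at the reactant end of the path. This step's barrier is 22.3 kcal/mol and its reaction energy +15.3 kcal/mol. At the saddle point C4-S2 measures 2.49 Å (bond order 0.20) and C10-S2 measures 2.30 Å (bond order 0.31). There the two breaking bonds have come 67% of their way on the mean; in its class, 106 steps computed alike, the median is 64% and eight of ten lie between 59% and 67%: this step lies at the upper edge of that span, within a point of its end. Up to a reaction energy of +12.3 kcal/mol, their median, these steps make up the less uphill half, with saddle points at a median of 63%; the other half at 65%: 2 points apart, the less uphill half the less far along, but step by step the tie is weak (a correlation of +0.47 between reaction energy and progress; under +0.50): in this class the two halves do not part clearly; this step is of the more uphill half. Its class beside two others computed alike, in the order of their median reaction energies; each gives that median and the median of how far the bonds have come at the saddle points: a reduction of a carbonyl group by a borane (hydride from boron to carbon), 156 steps: -41.2 kcal/mol, 31%; a 4 pi electrocyclic ring closure of a pentadienyl cation, 185 steps: -20.9 kcal/mol, 29%; this step's class, 106 steps: +12.3 kcal/mol, 64%. A next step of this step's class has 5 points to allow for around the class's median: eight of ten or more of its steps keep within that. On the same geometries the more reliable ωB97M-V/def2-TZVP gives this step a barrier of 39.3 kcal/mol and a reaction energy of +25.0 kcal/mol. At ωB97M-V/def2-TZVP the median reaction energy for this step's class would be about +22 kcal/mol in place of +12.3 kcal/mol.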